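`CO[B:4](OC)[C@@H:3]1[CH:7]=[CH:2][CH:1]=[C:5]1C>>CO[B:4](OC)[C:5]1(C)[CH:3]=[CH:7][CH:2]=[CH:1]1`

`CO[B:4](OC)[C@H:3]1[CH:7]=[CH:2][CH:1]=[C:5]1c1ccncc1>>CO[B:4](OC)[C:5]1(c2ccncc2)[CH:3]=[CH:7][CH:2]=[CH:1]1`

As drawn, from left to right, either reaction is a [1,5]-sigmatropic shift of a boryl group around a cyclopentadiene ring.

The single change between the two structures is the group on C5: a methyl group in the methyl member, and in the 4-pyridyl member a 4-pyridyl group, a six-membered pyridine ring joined to C5 through the ring carbon opposite its nitrogen. Everything else is shared. Each reactant is a cyclopentadiene, a five-membered carbon ring with the sequence C3, C7, C2, C1, C5 and back to C3. C3 is the one saturated ring atom; it bears a hydrogen and a dimethoxyboryl group, whose boron B4 carries two methoxy groups. The double bonds of the ring lie between C7 and C2 and between C1 and C5. In both reactions B4-C5 forms and B4-C3 breaks, so the boron passes from C3 to the neighbouring ring atom C5. The ring bonds change with it: C3-C7 and C1-C2 rise to double bonds, while C5-C1 and C2-C7 drop to single bonds. The varied group therefore stands directly on a reacting atom, the one that receives the boron, and it stays attached there. Each product is again a cyclopentadiene, now with C5 as its saturated ring atom, bearing the boryl group beside the methyl group in the methyl member and beside the 4-pyridyl group in the 4-pyridyl member.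

Electronic energy and the gas phase apply to every barrier here; both members' barriers are counted from the reactant at its lowest located minimum; two barriers that lie 1.0 kcal/mol or less apart count as too close to call; each structure is the one optimised at B3LYP-D3(BJ)/def2-SVP, whatever the level of its energy. At B3LYP/def2-SVP one finds a barrier of 20.8 kcal/mol for the methyl member and of 22.4 kcal/mol for the 4-pyridyl member, a gap of 1.6 kcal/mol with the methyl member as the lower. At B3LYP-D3(BJ)/def2-SVP the calculation gives 21.0 kcal/mol for the methyl member and 21.9 kcal/mol for the 4-pyridyl member, a gap of 0.9 kcal/mol: too close to call. Going from B3LYP/def2-SVP to B3LYP-D3(BJ)/def2-SVP, the barrier of the methyl member moves by +0.2 kcal/mol, that of the 4-pyridyl member by -0.5 kcal/mol; the gap between the two, counted as the 4-pyridyl member's barrier less the methyl member's, changes from +1.6 kcal/mol to +0.9 kcal/mol, by 0.7 kcal/mol. Over 71 counted pairs, made of 53 reactions of this class, the median size of a barrier's move is 0.5 kcal/mol, that of a gap's move 0.3 kcal/mol; 0.7 kcal/mol or less is the move of eight gaps in ten; of the 38 pairs whose gap is called at B3LYP/def2-SVP, the order at B3LYP-D3(BJ)/def2-SVP is the same in 35, the reverse in none and too close to call in 3; the count takes in this pair too. As for a further pair of this class, the estimate of the gap at B3LYP-D3(BJ)/def2-SVP is the gap at B3LYP/def2-SVP, to within 0.7 kcal/mol in eight cases of ten; against a gap's 0.3 kcal/mol, a barrier's own median move is 0.5 kcal/mol: more, but not twice as much; the 0.7 kcal/mol comes from the spread of the gaps' moves and says nothing of the error of either level. For this pair the gap's move is 0.7 kcal/mol: within the 0.7 kcal/mol that covers eight cases of ten; and the order that is called at B3LYP/def2-SVP cannot be called at B3LYP-D3(BJ)/def2-SVP.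

How often such an estimate holds was counted on some computed cases of the class; for further cases it may hold less often.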